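Student: One diaminoisoxazole and three different products; how do I tell the three channels apart, and how high is each barrier?

All three channels share the same reactant, `Nc1conc1N`, a five-membered ring with two amino groups on neighbouring ring carbons. What differs is which ring bond, if any, is given up, and which amino nitrogen takes part.

Take channel 2, written `Nc1c([NH2:9])[cH:6][o:8][n:5]1>>NC(C1=[CH:6][NH2+:9]1)=[N:5][O-:8]`. Here the amino nitrogen N9 sits on the carbon next to C6. The bond N9-C6 forms, and C6-O8 breaks. The five-membered ring is opened at its carbon-oxygen bond, and a three-membered ring with a positively charged nitrogen stands in the product, beside a negatively charged oxygen.

Channel 1 is `N[c:1]1c([NH2:4])[n:5][o:8][cH:6]1>>N[C:1](=C1[N-:5][NH2+:4]1)[CH:6]=[O:8]`. The other amino group acts here, the one on the carbon bonded to the ring nitrogen N5. The bond N5-N4 forms, and O8-N5 breaks. The product again holds a three-membered ring, this time with two nitrogens in it, and C6 and O8 appear as an aldehyde group.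

Channel 3 is `Nc1no[cH:6]c1[NH2:9]>>Nc1no[c-:6]c1[NH3+:9]`. The ring stays whole. The bond N9-H6 forms, and C6-H6 breaks, which leaves a negative formal charge on C6 and an ammonium group beside it. The reacting atoms make a ring of four at the saddle point, against a ring of six in each of the other two channels.

The open questions are these. How far has each changing bond come at each saddle point? Where does the charge sit there? How high is each barrier?

A word on the measures: bond orders are Wiberg bond orders in the IAO basis and charges are IAO charges, at B3LYP-D3(BJ)/def2-SVP on the data set's geometries.

For channel 2, N9-C6 has made 63% of its change in bond order at the transition state of channel 2, and C6-O8 has made 85% of its change in bond order. The atoms involved carry a charge of -0.35 e on N9, a charge of -0.13 e on C6 and a charge of -0.37 e on O8. On its position, the transition state of channel 2 is late.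

For channel 1, N5-N4 has made 55% of its change in bond order at the transition state of channel 1, and O8-N5 has made 77% of its change in bond order. Setting the two side by side, at the transition state of channel 1, O8-N5 is further along than N5-N4. The calculation finds a charge of -0.35 e on N4 at the transition state of channel 1, a charge of -0.17 e on N5 and a charge of -0.42 e on O8. Here too, the transition state of channel 1 is late.

For channel 3, N9-H6 has made 55% of its change in bond order at the transition state of channel 3, and C6-H6 has made 57% of its change in bond order. By the calculation, C6-H6 and N9-H6 are about equally far along at the transition state of channel 3, and the transition state of channel 3 is central. The three atoms of the hydrogen shift show a charge of -0.14 e on C6 at the transition state of channel 3, a charge of 0.25 e on H6 and a charge of -0.38 e on N9.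

Now the energies, and with them a convention: unless something else is named, an energy here is an electronic energy at ωB97X-D3/def2-TZVP in the gas phase, and a barrier is counted from the reactant as the data set optimised it. The energies at ωB97X-D3/def2-TZVP are those of the data set of Grambow, Pattanaik and Green; the set checked for each saddle point that the motion of the imaginary mode fits the bonds that change and reports no path followed down from any of them; bond orders, charges and any energy named at B3LYP-D3(BJ)/def2-SVP are ours, on the data set's geometries.

How high are the three barriers? The calculation gives them in rising order of the barrier in electronic energy at ωB97X-D3/def2-TZVP in the gas phase (above the reactant as the data set optimised it): channel 1, 61.3 kcal/mol; channel 3, 80.5 kcal/mol; channel 2, 109.5 kcal/mol. The spread among them comes out as a range of 48.2 kcal/mol between the smallest and the largest value of the barrier in electronic energy at ωB97X-D3/def2-TZVP in the gas phase (above the reactant as the data set optimised it) in the series.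

What does each product side cost? The calculation places them in rising order of the reaction energy in electronic energy at ωB97X-D3/def2-TZVP in the gas phase (between the two sides as the data set optimised them): channel 1, 51.0 kcal/mol; channel 3, 66.7 kcal/mol; channel 2, 103.0 kcal/mol.

That brings us to your question about telling the channels apart by height. For the two ring-opening channels, the calculation finds that the barrier in electronic energy at ωB97X-D3/def2-TZVP in the gas phase (above the reactant as the data set optimised it) of channel 2 lies 48.2 kcal/mol above that of channel 1. For the hydrogen shift, it finds that the barrier in electronic energy at ωB97X-D3/def2-TZVP in the gas phase (above the reactant as the data set optimised it) of channel 3 lies 19.2 kcal/mol above that of channel 1. The verdict of the calculation is that channel 1 is favoured over channel 3, of the channels that the data set holds from this reactant.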